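How high is the barrier for this step, and how long are the two new carbon-carbon bonds at the transition state?

Let us take it from the drawing: `c1cc(C(NCC(N[C@@H](CCC)C(=O)O)=O)=O)ccc1-[c:11]1[n:2][n:10][c:1](C)[n:8][n:3]1.C1[C@H]2C[C@H]([CH:6]=[CH:5]2)C1>>O=C(CNC(c1ccc(cc1)[C@:11]12[N:3]=[N:8][C@@:1](C)([C@H:6]3[C@H]4C[C@H](CC4)[C@H:5]32)[N:10]=[N:2]1)=O)N[C@@H](CCC)C(O)=O`. The substrate holds a six-membered ring of four nitrogens and two carbons. In that ring C11 bears an aryl ring, and the aryl ring carries an amide chain that ends in a carboxylic acid. C1 bears a methyl group. The norbornene brings one double bond, C5-C6. Compare the two sides and you can read off what changes. C11-C5 and C1-C6 form. In the product, C5-C6 becomes single, C11-N2, C11-N3, N10-C1 and C1-N8 drop to single bonds, and N2-N10 and N8-N3 rise to double bonds. This is a cycloaddition of an alkene to a tetrazine, as far as the bicycle that still holds nitrogen.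

Now imagine somebody reasoning from this drawing. The forecaster was given the structures, the bonds that change, the method and the questions, and no number. The forecaster reasoned that the four ring nitrogens would give the ring a very low-lying empty orbital with large coefficients on C1 and C11. The forecaster thought that the pyramidalized alkene carbons would lower the cost of distorting the norbornene. It thought that the methyl group would reduce reactivity slightly, and that the para amide carbonyl would make the ring a little more electrophilic. It judged that the peptide tail would influence the barrier only weakly. The forecaster argued that an electronic barrier would omit the large entropy penalty and benefit from dispersion attraction between the partners. It therefore expected a positive barrier.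

The forecaster then turned to the two new bonds. The forecaster reasoned that pyramidalizing C11 would cost conjugation with the aryl ring and bring more contact with the norbornene, and it expected C11-C5 to be the longer bond. The forecaster expected C1-C6 to be the shorter bond because C1 carried only a small methyl group.

Now we can set the calculation beside that reasoning. Both energies and geometries come from a neural network potential named OrbMol v2. The potential approximates ωB97M-V/def2-TZVPD. A small network taught on like steps at the potential's target DFT level corrected both geometries and energies. Values are gas-phase electronic energy, counted from the isolated molecules.

Your first question concerned the height, and the step has a barrier that comes to 8.0 kcal/mol. The blind forecast of 7.0 kcal/mol for the barrier was 1.0 kcal/mol too low. For the step as drawn, the calculation also reports an energy change of -29.0 kcal/mol between the separate, relaxed molecules of the two sides. One starting conformer lies behind the barrier.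

Your second question concerned the bonds at the saddle point, and it helps to look at the whole ring before the lengths. GFN2-xTB provided the Wiberg bond orders and the charges. Around C11 the computed structure shows a bond order of 1.21 for C11-N2 at the saddle point and a bond order of 1.25 for C11-N3. Around C1 we find a bond order of 1.21 for N10-C1 and a bond order of 1.25 for C1-N8. Between the nitrogens stand a bond order of 1.56 for N2-N10 and a bond order of 1.51 for N8-N3. The alkene bond of the norbornene shows a bond order of 1.51 for C5-C6. The two new carbon-carbon bonds show a bond order of 0.27 for C11-C5 and a bond order of 0.30 for C1-C6.

Lengths need a yardstick, so look at the finished bonds: the calculation places C11-C5 at 1.56 Å at the path's product end and C1-C6 at 1.55 Å at the path's product end. Now the saddle point itself. At the aryl-bearing carbon the computed geometry has a C11-C5 separation of 2.20 Å at the transition state. The forecast of 2.27 Å for C11-C5 ended up 0.07 Å too long. At the methyl-bearing carbon the new bond stands at C1-C6 at 2.14 Å in the transition state. The forecast of 2.19 Å for C1-C6 lay 0.05 Å too long.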